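Drawn first: `CO[C:3]1=[CH:7][C@:5](C)([C:6](C)=O)[CH:9]=[CH:2]1`. The ring has five atoms and two double bonds. C5 is the saturated ring carbon, and it carries a methyl group and an acetyl group, whose carbonyl carbon is C6. Next to C5 sit two ring carbons, C7 and C9, each with one hydrogen. C7 is double-bonded to C3, and C3 carries the methoxy group. C9 is double-bonded to C2, a ring carbon with one hydrogen, and C2 is joined to C3 by a single bond. The acetyl group can go to either neighbour of C5, and the methyl group stays on C5 in both paths.

One path is the shift to the remote carbon: `CO[C:3]1=[CH:7][C@:5](C)([C:6](C)=O)[CH:9]=[CH:2]1>>CO[C:3]1=[CH:2][C@@H:9]([C:6](C)=O)[C:5](C)=[CH:7]1`. Here C6-C9 forms and C6-C5 breaks, C5-C7 and C2-C3 each rise to a double bond, and C9-C2 and C3-C7 each drop to a single bond. The acetyl group ends up on C9, two ring bonds away from the methoxy-bearing C3.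

The other path is the shift towards the group: `CO[C:3]1=[CH:7][C@:5](C)([C:6](C)=O)[CH:9]=[CH:2]1>>CO[C:3]1=[CH:2][CH:9]=[C:5](C)[C@H:7]1[C:6](C)=O`. Here C6-C7 forms and C6-C5 breaks, C5-C9 and C3-C2 each rise to a double bond, and C7-C3 and C2-C9 each drop to a single bond. The acetyl group ends up on C7, directly bonded to the methoxy-bearing C3. The bond that breaks is the same in both paths, and the two differ in the bond that forms.

The forecaster pictured the five ring carbons as a delocalized unit donating towards the migrating acetyl group. The forecaster reasoned that the shift to C9 would put the methoxy-bearing C3 at the central, charge-bearing position of that unit. The oxygen lone pair would then stabilize the positive character developing in the ring. For the shift to C7 the forecaster expected C3 to lie at a nodal position, and it thought that the methoxy group would contribute much less. Arrival at C7 would also place the bridging acetyl group between a methoxy-bearing carbon and a methyl-bearing carbon. Arrival at C9 would place it between a methyl-bearing carbon and an unsubstituted carbon. The forecaster expected that the shift to the remote carbon would have the lower barrier.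

Now the barriers. The level is ωB97M-V/def2-TZVP//B3LYP-D3(BJ)/def2-SVP in the gas phase and the energies are given in electronic energy, unless something else is named; a barrier is counted from the reactant at its lowest located minimum. The blind forecast that the shift to the remote carbon path would have the lower barrier does not hold: the barrier in electronic energy above the reactant at its lowest located minimum at ωB97M-V/def2-TZVP//B3LYP-D3(BJ)/def2-SVP in the gas phase on the shift to the remote carbon path, 24.4 kcal/mol, and that on the shift towards the group path, 25.1 kcal/mol, are about the same.

Next, the two saddle points, one at a time. Bond orders are Wiberg bond orders in the IAO basis, at B3LYP-D3(BJ)/def2-SVP. In the shift to the remote carbon the optimised structure has lengths of 1.94 Å for C6-C9 and 1.92 Å for C6-C5 at the transition state of the shift to the remote carbon path. On average the two forming and breaking bonds stand at 48% of their change in bond order. Turning to the shift towards the group, the saddle point has lengths of 1.84 Å for C6-C7 and 1.87 Å for C6-C5 at the transition state of the shift towards the group path. On average the two forming and breaking bonds stand at 50% of their change in bond order, and at the transition state of the shift towards the group path, C6-C7 and C6-C5 are about equally far along.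

How far apart do the two barriers lie? The barrier in electronic energy above the reactant at its lowest located minimum at ωB97M-V/def2-TZVP//B3LYP-D3(BJ)/def2-SVP in the gas phase of the shift towards the group path and that of the shift to the remote carbon path lie 0.7 kcal/mol apart, which counts as about the same. The shift to the remote carbon path and the shift towards the group path lie too close to name a winner.

Then what differs at the saddle points. The breaking bond is common to both paths, which gives a direct comparison. Across the two paths, C6-C5 at the transition state of the shift towards the group path, 1.87 Å, is shorter than that bond at the transition state of the shift to the remote carbon path, 1.92 Å. On the balance between the forming and the breaking bond, the synchronicity at the transition state of the shift to the remote carbon path, 0.87, is smaller than that at the transition state of the shift towards the group path, 1.00. For the position along each path, the transition state is central in both paths.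

Now the two sides of each reaction. The shift to the remote carbon has a reaction energy on the shift to the remote carbon path of -2.5 kcal/mol in electronic energy between the separate, relaxed molecules of the two sides at ωB97M-V/def2-TZVP//B3LYP-D3(BJ)/def2-SVP in the gas phase. The shift towards the group has a reaction energy on the shift towards the group path of -1.5 kcal/mol in electronic energy between the separate, relaxed molecules of the two sides at ωB97M-V/def2-TZVP//B3LYP-D3(BJ)/def2-SVP in the gas phase.

One more comparison of barriers closes these notes. The barrier in electronic energy above the reactant at its lowest located minimum at B3LYP-D3(BJ)/def2-SVP in the gas phase on the shift to the remote carbon path, 21.4 kcal/mol, and that on the shift towards the group path, 21.4 kcal/mol, are about the same.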